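`Cc1cccc2c1C(=O)N(c1nc[c:5]([NH:4][C:7](=[O:1])[c:8]3[c:3](C)cc[o:6]3)cn1)C2=O`

The molecule contains a benzene ring that bears a methyl group and is fused to an imide ring; the imide nitrogen bonds directly to a pyrimidine ring, whose far carbon C5 carries the amide nitrogen N4, and the carbonyl carbon C7 on N4 bonds to C8 of a furan ring: `Cc1cccc2c1C(=O)N(c1nc[c:5]([NH:4][C:7](=[O:1])[c:8]3[c:3](C)cc[o:6]3)cn1)C2=O`.

The step is a turn around the carbon-nitrogen bond of an N-aryl amide. The carbon end of this bond, C7, holds the carbonyl oxygen O1 and the furan carbon C8, whose ring neighbours are the oxygen O6 and C3, the latter carrying a methyl group. The nitrogen end, N4, holds the hydrogen H4 and the pyrimidine carbon C5. A neural network potential named OrbMol v2 provided the energies and structures.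

The drawing leaves several matters open. Which neighbour of N4 lies on the side of O1 at each end of the motion? How far does C7-N4 stretch at the saddle point, and does N4 stay in a plane with its neighbours there? Does H4 stay near O6? What energy does the motion cost?

The answer begins with the groups on N4. The side of O1 is held by C5 before the turn and by H4 after the turn. The torsion O1-C7-N4-H4 runs from about 180° through 70° at the saddle point to about 5°. The dihedral angle O1-C7-N4-C5 is about 0° before the turn, -63° at the saddle and about -160° after the turn. At the transition state both groups on N4 lean toward O1, one on each face of the carbonyl plane.

Attention now passes to the bond under rotation and its nitrogen. Before the turn C7-N4 is 1.37 Å, at the transition state 1.45 Å, after the turn 1.38 Å. Before the turn the sum of the three bond angles at N4 is 360°, at the transition state about 340°, after the turn 358°.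

The carbonyl group and its link to the furan ring come next. C7-O1 is 1.21 Å in the transition state, against 1.22 Å before the turn and 1.22 Å after the turn. Before the turn C7-C8 is 1.47 Å, at the saddle point 1.45 Å, after the turn 1.47 Å.

The furan oxygen and the amide hydrogen complete the geometry. H4···O6 is 2.2 Å before the turn, 3.3 Å at the saddle and 3.8 Å after the turn. The departure from flat about C8-C7 passes from about 0° before the turn to about 0° in the transition structure and to about 25° after the turn.

The potential stands in for ωB97M-V in def2-TZVPD. The energies of the path follow from these geometries. Numbers mean gas-phase electronic energy, measured from the starting form. The end lies 4.9 kcal/mol above the start. The climb from the start requires a barrier of 16.4 kcal/mol. The path was traced from a single starting conformer. The same profile assigns 11.5 kcal/mol for the reverse step. Only one of the two ways over the top was computed.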